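How high is the barrier of this step, given that one saddle point can be quoted as several numbers?

Let's begin with the groups on the reacting atoms as drawn: `C=C[N:3]=[N+:4]=[N-:7].Brc1ccc([C:5]#[CH:9])cc1>>C=C[n:3]1[n:4][n:7][c:5](-c2ccc(Br)cc2)[cH:9]1`. N3 carries the vinyl group and stands at one end of the azide chain N3, N4, N7. C5 carries the bromophenyl group, and C9 is the terminal alkyne carbon with its hydrogen. Two bonds form, N3-C9 and N7-C5.

As drawn, from left to right, this step is a 1,3-dipolar cycloaddition of an azide to an alkyne.

The forecaster expected a slow, concerted reaction. The forecaster reasoned that the vinyl group on N3 would spread the azide's electrons and leave it slightly less reactive. It reasoned that the bromophenyl group would polarise the alkyne only weakly. The forecaster expected aryl conjugation at C5 to ease the partial charges somewhat. For the overall step, the forecaster expected a strong release of energy, since new sigma bonds would replace weaker pi bonds. The finished ring should also gain strong stabilisation, with extended conjugation across its vinyl and bromophenyl neighbours.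

One convention comes first: unless the sentence names something else, read every energy as electronic energy at ωB97M-V/def2-TZVP on geometries from B3LYP-D3(BJ)/def2-SVP in the gas phase and every barrier as measured from the separated molecules. The calculation gives a barrier of 21.4 kcal/mol in electronic energy above the separated molecules at ωB97M-V/def2-TZVP//B3LYP-D3(BJ)/def2-SVP in the gas phase. The blind forecast of 25.0 kcal/mol for the barrier in electronic energy above the separated molecules at ωB97M-V/def2-TZVP//B3LYP-D3(BJ)/def2-SVP in the gas phase came out 3.6 kcal/mol too high.

Now let's leave the bare electronic energy behind, one kind of energy at a time. Next in line stands a barrier of 21.8 kcal/mol in electronic energy with zero-point energy above the separated molecules at ωB97M-V/def2-TZVP//B3LYP-D3(BJ)/def2-SVP in the gas phase. At B3LYP-D3(BJ)/def2-SVP in the gas phase, electronic energy with zero-point energy in place of electronic energy moves the barrier, counted from the separated molecules, by 0.4 kcal/mol: the two values count as about the same.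

The enthalpy of activation is the enthalpy of the saddle point minus that of the separated molecules, the electronic energy with zero-point and thermal energy counted in. For this step it comes to a barrier of 21.7 kcal/mol in enthalpy above the separated molecules at ωB97M-V/def2-TZVP//B3LYP-D3(BJ)/def2-SVP in the gas phase. At B3LYP-D3(BJ)/def2-SVP in the gas phase, enthalpy in place of electronic energy moves the barrier, counted from the separated molecules, by 0.3 kcal/mol: the two values count as about the same.

Free energy comes next, and the harmonic treatment yields a barrier of 32.5 kcal/mol in free energy (harmonic, 1 atm) above the separated molecules at ωB97M-V/def2-TZVP//B3LYP-D3(BJ)/def2-SVP in the gas phase. At B3LYP-D3(BJ)/def2-SVP in the gas phase, free energy (harmonic, 1 atm) in place of electronic energy raises the barrier, counted from the separated molecules, by 11.1 kcal/mol. Treating the low modes after Grimme brings a barrier of 34.3 kcal/mol in free energy (low modes after Grimme, 1 atm) above the separated molecules at ωB97M-V/def2-TZVP//B3LYP-D3(BJ)/def2-SVP in the gas phase. At B3LYP-D3(BJ)/def2-SVP in the gas phase, free energy (low modes after Grimme, 1 atm) in place of electronic energy raises the barrier, counted from the separated molecules, by 12.9 kcal/mol.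

The standard state is the remaining choice. The harmonic treatment now yields a barrier of 30.6 kcal/mol in free energy (harmonic, 1 M) above the separated molecules at ωB97M-V/def2-TZVP//B3LYP-D3(BJ)/def2-SVP in the gas phase. At B3LYP-D3(BJ)/def2-SVP in the gas phase, free energy (harmonic, 1 M) in place of electronic energy raises the barrier, counted from the separated molecules, by 9.2 kcal/mol. The Grimme treatment of the low modes brings a barrier of 32.4 kcal/mol in free energy (low modes after Grimme, 1 M) above the separated molecules at ωB97M-V/def2-TZVP//B3LYP-D3(BJ)/def2-SVP in the gas phase. At B3LYP-D3(BJ)/def2-SVP in the gas phase, free energy (low modes after Grimme, 1 M) in place of electronic energy raises the barrier, counted from the separated molecules, by 11.0 kcal/mol.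

Now hold the structures still and change the method. With the saddle point and the minima on both sides kept as optimised at B3LYP-D3(BJ)/def2-SVP, the barrier in electronic energy above the separated molecules in the gas phase comes to 15.2 kcal/mol at B3LYP-D3(BJ)/def2-SVP, 19.4 kcal/mol at B3LYP/6-31G(d), 18.9 kcal/mol at B3LYP-D3(BJ)/def2-TZVP, 15.1 kcal/mol at PBE0-D3(BJ)/def2-SVP and 21.4 kcal/mol at ωB97M-V/def2-TZVP. Set against the starting point, from B3LYP-D3(BJ)/def2-SVP to B3LYP/6-31G(d)//B3LYP-D3(BJ)/def2-SVP the barrier, counted from the separated molecules, rises by 4.2 kcal/mol; both barriers are in electronic energy in the gas phase. Next, from B3LYP-D3(BJ)/def2-SVP to B3LYP-D3(BJ)/def2-TZVP//B3LYP-D3(BJ)/def2-SVP the barrier, counted from the separated molecules, rises by 3.7 kcal/mol; both barriers are in electronic energy in the gas phase. Finally, from B3LYP-D3(BJ)/def2-SVP to PBE0-D3(BJ)/def2-SVP//B3LYP-D3(BJ)/def2-SVP the barrier, counted from the separated molecules, moves by 0.1 kcal/mol: the two values count as about the same; both barriers are in electronic energy in the gas phase.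

The step leads to `C=Cn1cc(-c2ccc(Br)cc2)nn1`. The geometry's own method returns a -66.2 kcal/mol reaction energy in electronic energy between the minima at the two ends of the path at B3LYP-D3(BJ)/def2-SVP in the gas phase. The path's two ends give a -68.0 kcal/mol reaction energy in electronic energy between the minima at the two ends of the path at ωB97M-V/def2-TZVP//B3LYP-D3(BJ)/def2-SVP in the gas phase. The separate molecules give a -73.1 kcal/mol reaction energy in electronic energy between the separate, relaxed molecules of the two sides at ωB97M-V/def2-TZVP//B3LYP-D3(BJ)/def2-SVP in the gas phase. The blind forecast of -62.0 kcal/mol for the reaction energy in electronic energy between the separate, relaxed molecules of the two sides at ωB97M-V/def2-TZVP//B3LYP-D3(BJ)/def2-SVP in the gas phase came out 11.1 kcal/mol too high.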